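Where between reactant and product does the transition state of this step lie? Let us put the step on the board: `C[N+:9]([C-:4](c1ccc(Cl)cc1)[CH:3]=[CH2:7])=[CH2:2]>>C[N:9]1[C:4](c2ccc(Cl)cc2)=[CH:3][CH2:7][CH2:2]1`. The step drawn here, read from left to right, is a 1,5-electrocyclisation of a C-vinyl azomethine ylide.

We begin with the left side. N9 carries a methyl group, a double bond to the methylene end C2 and a single bond to C4. C4 bears the formal negative charge, a chlorophenyl group and a vinyl group, whose own methylene end is C7. On the right, N9, C4, C3, C7 and C2 make up a five-membered ring, and the chlorophenyl group stays on C4.

Which bonds have to change? C2-C7 forms and closes the ring. N9-C2 drops to a single bond, C3-C7 drops to a single bond, and C4-C3 rises to a double bond. So we have several questions for the calculation. How long is the new bond at the saddle point, and how far has it come? What has happened along the chain by then? Does the path pause anywhere? And how high is the climb?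

We need our measures on the board: the charges are IAO charges and the bond orders are of Wiberg's kind, in the IAO basis, at B3LYP-D3(BJ)/def2-SVP. The optimised saddle point has C2-C7 measuring 2.45 Å at the transition state, with C2-C7 with a bond order of 0.41. Along the chain, we find N9-C2 with a bond order of 1.31, C4-C3 with a bond order of 1.43 and C3-C7 with a bond order of 1.48. C2-C7 has made 30% of its change in bond order, and the transition state is early. For comparison, the ring has C2-C7 measuring 1.54 Å at the product end of the path.

Is there a pause on the way? The path runs in one stage.

What of the charges on the two methylene ends as they approach each other? The end attached to nitrogen has -0.30 e on C2 at the reactant end of the path and -0.24 e on C2 at the transition state. The vinyl end has -0.35 e on C7 at the reactant end of the path and -0.35 e on C7 at the transition state.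

Now we turn to the energy. Energies are given in electronic energy at PBE0-D3(BJ)/def2-SVP//B3LYP-D3(BJ)/def2-SVP in the gas phase, unless something else is named, and a barrier is counted from the reactant at its lowest located minimum. Reaching the saddle point costs a 9.7 kcal/mol barrier in electronic energy above the reactant at its lowest located minimum at PBE0-D3(BJ)/def2-SVP//B3LYP-D3(BJ)/def2-SVP in the gas phase. The path ends at `CN1CCC=C1c1ccc(Cl)cc1`, with a reaction energy in electronic energy between the separate, relaxed molecules of the two sides at PBE0-D3(BJ)/def2-SVP//B3LYP-D3(BJ)/def2-SVP in the gas phase that comes to -44.3 kcal/mol.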